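`C[C:9](C)([CH2:5]C#N)[N+:8](C)(C)[O-:7]`

Let us start with what stands on the board. C9 carries two methyl groups and the positively charged nitrogen N8. N8 bears two methyl groups of its own and the negatively charged oxygen O7. Next to C9 sits C5, which carries the cyano group and two hydrogens, one of them H5. Here is the reaction as drawn: `C[C:9](C)([CH2:5]C#N)[N+:8](C)(C)[O-:7]>>C[C:9](C)=[CH:5]C#N.C[N:8](C)[OH:7]`. As drawn, from left to right, this step is a Cope elimination. Reading the two sides against each other, we see that H5-O7 forms, H5-C5 breaks, C9-N8 breaks, and C5-C9 rises to a double bond.

What would we guess from these structures alone? A forecaster did exactly that, and we can retrace its thinking. The forecaster reasoned that the cyano group should polarise H5-C5, so the proton would pass to O7 readily. It expected the nitrile to stabilise the carbanionic character developing at C5. It also expected the two methyl groups on C9 to stabilise the emerging double bond. The forecaster concluded that the barrier should lie below that of an unactivated amine oxide.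

The forecaster also looked at the overall energy. It reasoned that H5-C5 and C9-N8 would be traded for H5-O7 and a pi bond. It expected the charge separation of the reactant to be lost. Conjugation of the new double bond with the cyano group should push the balance toward the favourable side, but the forecaster still expected an uphill reaction energy.

How high is the climb? The setting, unless another is named: electronic energy, ωB97M-V/def2-TZVP//B3LYP-D3(BJ)/def2-SVP, the gas phase, with a barrier measured from the reactant at its lowest located minimum. The calculation arrives at a 17.2 kcal/mol barrier in electronic energy above the reactant at its lowest located minimum at ωB97M-V/def2-TZVP//B3LYP-D3(BJ)/def2-SVP in the gas phase. The blind forecast of 22.0 kcal/mol for the barrier in electronic energy above the reactant at its lowest located minimum at ωB97M-V/def2-TZVP//B3LYP-D3(BJ)/def2-SVP in the gas phase proved 4.8 kcal/mol too high.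

We now hold the structures fixed and turn to the other levels. On the geometries optimised at B3LYP-D3(BJ)/def2-SVP, the saddle point's and those of the minima on both sides, the barrier in electronic energy above the reactant at its lowest located minimum in the gas phase comes to 10.9 kcal/mol at B3LYP-D3(BJ)/def2-SVP, 17.1 kcal/mol at M06-2X/def2-TZVP, 11.1 kcal/mol at PBE0-D3(BJ)/def2-SVP, 13.2 kcal/mol at ωB97X-D/def2-SVP and 17.2 kcal/mol at ωB97M-V/def2-TZVP. Let us compare each of them in turn with the level that supplied the geometries. To begin, with B3LYP-D3(BJ)/def2-SVP as the reference, M06-2X/def2-TZVP//B3LYP-D3(BJ)/def2-SVP gives a barrier, counted from the reactant at its lowest located minimum, that is 6.2 kcal/mol higher, in electronic energy in the gas phase. Next on the board, with B3LYP-D3(BJ)/def2-SVP as the reference, ωB97X-D/def2-SVP//B3LYP-D3(BJ)/def2-SVP gives a barrier, counted from the reactant at its lowest located minimum, that is 2.3 kcal/mol higher, in electronic energy in the gas phase. For the remaining one, with B3LYP-D3(BJ)/def2-SVP as the reference, PBE0-D3(BJ)/def2-SVP//B3LYP-D3(BJ)/def2-SVP moves the barrier, counted from the reactant at its lowest located minimum, by no more than 0.2 kcal/mol, in electronic energy in the gas phase: the two values count as about the same.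

Four continuum media remain, two for each solvent. With the first, the barrier, counted from the reactant at its lowest located minimum, rises by 1.3 kcal/mol on the way from the gas phase into a conductor-like polarizable continuum model of acetonitrile, at B3LYP-D3(BJ)/def2-SVP, in electronic energy. With the second, the barrier, counted from the reactant at its lowest located minimum, moves by 0.1 kcal/mol on the way from the gas phase into the SMD (solvation model based on density) continuum model of acetonitrile, at B3LYP-D3(BJ)/def2-SVP, in electronic energy: the two values count as about the same. In the third, the barrier, counted from the reactant at its lowest located minimum, moves by 0.8 kcal/mol on the way from the gas phase into a conductor-like polarizable continuum model of toluene, at B3LYP-D3(BJ)/def2-SVP, in electronic energy: the two values count as about the same. In the fourth, the barrier, counted from the reactant at its lowest located minimum, moves by 0.3 kcal/mol on the way from the gas phase into the SMD (solvation model based on density) continuum model of toluene, at B3LYP-D3(BJ)/def2-SVP, in electronic energy: the two values count as about the same.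

Where does the step lead? The path ends with a reaction energy that comes to -4.5 kcal/mol in electronic energy between the minima at the two ends of the path at ωB97M-V/def2-TZVP//B3LYP-D3(BJ)/def2-SVP in the gas phase. We also note a reaction energy that comes to -8.1 kcal/mol in electronic energy between the minima at the two ends of the path at B3LYP-D3(BJ)/def2-SVP in the gas phase. We write down a reaction energy that comes to 0.9 kcal/mol in electronic energy between the separate, relaxed molecules of the two sides at ωB97M-V/def2-TZVP//B3LYP-D3(BJ)/def2-SVP in the gas phase. The blind forecast of 3.0 kcal/mol for the reaction energy in electronic energy between the separate, relaxed molecules of the two sides at ωB97M-V/def2-TZVP//B3LYP-D3(BJ)/def2-SVP in the gas phase proved 2.1 kcal/mol too high.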